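In the reaction as drawn, `C1(CCCCC1)[N:2](CC(=O)Nc1c(O)ccc(c1)O)C.[CH3:3][Br:8]>>O=C(C[N+:2]([CH3:3])(C1CCCCC1)C)Nc1c(ccc(O)c1)O.[Br-:8]`, N2 is a tertiary amine nitrogen that carries a methyl group, a cyclohexyl ring and a methylene group. That methylene group is bonded to an amide carbonyl, and the amide nitrogen sits on a benzene ring with two hydroxyl groups. C3 is the carbon of bromomethane, with three hydrogens and Br8 as its substituents. Both reactants are neutral as drawn, while the products are an ammonium cation and a bromide anion. One bond must form, N2-C3, and one must break, C3-Br8.

The change drawn is a displacement of halide from an alkyl halide by a tertiary amine.

The forecaster reasoned that separating charge between two neutral partners would be costly. It expected bromide to leave readily and the tertiary amine to attack readily, which should ease the barrier. The forecaster judged that the cyclohexyl ring would add only a small penalty at an unhindered methyl carbon. The amide carbonyl was thought to reduce the nucleophilicity of N2 slightly. The forecaster thought the amide hydrogen or a hydroxyl group might reach toward the departing bromide and lower the barrier a little. The forecaster expected a late transition state, with C3-Br8 well stretched and N2-C3 clearly longer than its final length.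

The source of the energies and structures is OrbMol v2, which is a neural network potential.

Throughout, barriers start from the complex of the two partners, in gas-phase free energy (Grimme's treatment of low modes, 1 atm and 298 K), where nothing else is named.

GFN2-xTB supplied charges and Wiberg bond orders.

Bromomethane offers a reference for the bond that breaks, with C3-Br8 at 1.94 Å at the reactant end of the path. The saddle point has lengths of 2.05 Å for N2-C3 and 2.39 Å for C3-Br8 in the transition structure. For the forming bond, the forecast of 2.05 Å for N2-C3 is exactly the calculated value. The forecast of 2.50 Å for C3-Br8 is 0.11 Å longer than the calculated value. The two bonds there carry a bond order of 0.32 for N2-C3 and a bond order of 0.62 for C3-Br8. By these bond orders, the transition state lies earlier than the forecaster expected. The new bond in the ammonium cation comes out at an N2-C3 distance of 1.50 Å at the path's end.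

Which partner gives electrons? The substrate has given up charge at the transition state, and the bromomethane has taken up charge at the saddle point.

How high is the step? The calculation arrives at a barrier of 33.7 kcal/mol. The blind forecast of 20.0 kcal/mol for the barrier lies 13.7 kcal/mol under the calculated value. The path was traced from a single initial conformer. The potential mimics ωB97M-V in def2-TZVPD.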